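How far along its path does the saddle point of this step lie, and does the step go with its class: `[CH2:7]=[O+:9][O-:8].C[C:4]1=[CH:3]CCCC1=O>>C[C@@:4]12C(=O)CCC[C@@H:3]1[CH2:7][O:9][O:8]2`?

Let us start with the bonds that have to be made. C7-C3 forms, and O8-C4 forms. C7-O9 drops to a single bond, and C3-C4 drops to a single bond. As drawn, from left to right, this step is a 1,3-dipolar cycloaddition of a carbonyl oxide to an alkene.

Now take the partners one at a time. The carbonyl oxide is `[CH2:7]=[O+:9][O-:8]`, a chain of three atoms: C7, then O9, then O8. C7 is a methylene end with two hydrogens, and its one heavy neighbour is O9. O9 carries the formal positive charge. O8 is the terminal oxygen and carries the formal negative charge.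

The alkene is `C[C:4]1=[CH:3]CCCC1=O`, a cyclic ketone with a six-membered ring. Its double bond is C3-C4, and the two carbons of that bond carry different groups as drawn. C4 bears a methyl group and is bonded directly to the carbon of the ketone group. C3 bears one hydrogen and is bonded to a ring methylene group, and three such methylene groups lead round the ring from C3 to the ketone carbon.

The labels tell us how the partners pair up. The methylene end C7 joins C3, the carbon with the hydrogen. The terminal oxygen O8 joins C4, the carbon with the methyl group, next to the ketone group.

The product is `C[C@:4]12[O:8][O:9][CH2:7][C@H:3]1CCCC2=O`, and it holds a new five-membered ring beside the six-membered ring of the ketone. C7, O9 and O8 come from the carbonyl oxide, and C3 and C4 come from the alkene. The two oxygen atoms stay bonded to each other, and C3-C4 is the bond that the two rings share. C4 now carries the methyl group, O8, C3 and the ketone carbon. C3 carries its hydrogen, C7, C4 and the ring methylene group. Every atom of both partners stays in the product, and the ketone group and the methyl group come through as drawn. The product carries no formal charges. The saddle point of this step has the endo shape.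

At B3LYP-D3(BJ)/def2-SVP in the gas phase: electronic energies, counted from the complex of the two partners; a bond's progress is the share made of its change in Wiberg bond order between the path's two ends. The step has a barrier of 1.4 kcal/mol and a reaction energy of -51.2 kcal/mol. At the saddle point C7-C3 measures 2.34 Å (bond order 0.24) and O8-C4 measures 2.51 Å (bond order 0.13). The 66 steps of its class, computed alike, have a median of 21% for how far the two forming bonds have come at the saddle point, and eight of ten lie between 17% and 27%; here it is 16% on the mean: this step lies at the lower edge of that span, within a point of its end. Cut in two at their median reaction energy, -52.5 kcal/mol, these steps part so: the more downhill half has its saddle points at a median of 20%, the other half at 25%: in this class the bonds have come less far at the saddle points of the more downhill steps; this step is of the less downhill half. Beside two other classes computed alike, from the most downhill on, each with its median reaction energy and the median of how far the bonds have come at its saddle points: this step's class, 66 steps: -52.5 kcal/mol, 21%; a loss of carbon dioxide from a beta-lactone ([2+2] cycloreversion to an alkene), 170 steps: -14.9 kcal/mol, 59%; a selenoxide syn elimination, 73 steps: -6.7 kcal/mol, 46%. In this step's class the bonds have come within 6 points of the class's median in eight of ten or more of the steps: so much to allow for on a next step of the class; less far the more downhill that next step is.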